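Both paths start from one molecule: `Br[C:7](=[CH2:6])/[CH:8]=[CH:10]\[CH:4]=[CH:9]/[CH3:1]`. Read it along the chain with me. Seven carbons run from C6 through C7, C8, C10, C4 and C9 to the methyl carbon C1, and you will find three double bonds on the way: C7-C6, C10-C8 and C9-C4. Bromine sits on C7.

What do the two paths share? On both, H1-C1 breaks and C1-C9 rises to a double bond. On both, C9-C4 drops to a single bond, C4-C10 rises to a double bond and C10-C8 drops to a single bond. One hydrogen leaves the methyl carbon and travels along the chain.

Where does H1 land? That is the fork. Here is the one-seven hydrogen shift: `Br[C:7](=[CH2:6])/[CH:8]=[CH:10]\[CH:4]=[CH:9]/[CH3:1]>>Br/[C:7]([CH3:6])=[CH:8]/[CH:10]=[CH:4]\[CH:9]=[CH2:1]`. H1-C6 forms at the methylene end of the chain, C8-C7 rises to a double bond and C7-C6 drops to a single bond. And here is the one-five hydrogen shift: `C=C(Br)/[CH:8]=[CH:10]\[CH:4]=[CH:9]/[CH3:1]>>C=C(Br)[CH2:8]/[CH:10]=[CH:4]\[CH:9]=[CH2:1]`. H1-C8 forms at the inner carbon next to the bromine-bearing carbon, and the double bond that carries the bromine stays as drawn.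

You now have the same bond breaking on both paths and a different bond forming. Two questions stay open. How high does each transition state stand above the shared reactant? And in what do the two transition states differ?

Let us walk up to each transition state, and for that you need one convention: by bond order is meant the Wiberg bond order in the IAO basis, by charge the IAO charge, at B3LYP-D3(BJ)/def2-SVP. How far has the incoming hydrogen got on the one-seven shift? H1-C6 stands at 47% of its change in bond order at the transition state of the one-seven hydrogen shift to EZ-alkenes path. And on the one-five shift? H1-C8 stands at 47% of its change in bond order at the transition state of the one-five hydrogen shift to Z-alkene path. Where do these saddle points stand along their paths? The transition state is central in both paths.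

Now the heights, and here is what an energy will mean from this point on: unless something else is named, an energy here is an electronic energy at ωB97M-V/def2-TZVP on geometries from B3LYP-D3(BJ)/def2-SVP in the gas phase and a barrier is counted from the reactant at its lowest located minimum. Both paths share the reactant as their zero, and you can read the two barriers straight across. What does the calculation give? From the one-seven hydrogen shift to EZ-alkenes path to the one-five hydrogen shift to Z-alkene path the barrier in electronic energy above the reactant at its lowest located minimum at ωB97M-V/def2-TZVP//B3LYP-D3(BJ)/def2-SVP in the gas phase goes up by 13.7 kcal/mol, from 25.9 kcal/mol to 39.6 kcal/mol. And the verdict between the two? The one-seven hydrogen shift to EZ-alkenes path is favoured over the one-five hydrogen shift to Z-alkene path, of the paths computed.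

Now go back to the two saddle points and compare them, one question at a time. Begin with the bond that both paths break and the two atoms it joins: the two paths are about the same in the share of its change in bond order that H1-C1 has made, the charge on H1 and the charge on C1, all at the transition state. What about the balance between the moving hydrogen's old bond and its new one? At the transition state of the one-seven hydrogen shift to EZ-alkenes path, H1-C1 and H1-C6 are about equally far along, and at the transition state of the one-five hydrogen shift to Z-alkene path, H1-C1 and H1-C8 are about equally far along.

The place to look next is the receiving carbon, a different atom on each path: a methylene end on one, an inner chain carbon on the other. What charge does it carry? The calculation has -0.34 e on C6 at the transition state of the one-seven hydrogen shift to EZ-alkenes path. Across the fork, the optimised structure shows -0.22 e on C8 at the transition state of the one-five hydrogen shift to Z-alkene path.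

Turn now to the products as drawn. In `[CH2:1]=[CH:9]/[CH:4]=[CH:10]\[CH:8]=[C:7](/[CH3:6])Br` you count three double bonds in an unbroken row, with bromine on C7 and a methyl group on that same carbon. In `[CH2:1]=[CH:9]/[CH:4]=[CH:10]\[CH2:8]C(=C)Br` the methylene carbon C8 stands between a pair of double bonds and the double bond that carries the bromine. How do these two products stand against the reactant? The reaction energy in electronic energy between the reactant and the product, each at its lowest located minimum at ωB97M-V/def2-TZVP//B3LYP-D3(BJ)/def2-SVP in the gas phase on the one-seven hydrogen shift to EZ-alkenes path, -3.2 kcal/mol, is lower than that on the one-five hydrogen shift to Z-alkene path, 1.9 kcal/mol.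

One comparison remains, and I leave it to you to set it beside the gap you have already seen. The barrier in electronic energy above the reactant at its lowest located minimum at B3LYP-D3(BJ)/def2-SVP in the gas phase on the one-seven hydrogen shift to EZ-alkenes path, 18.9 kcal/mol, is lower than that on the one-five hydrogen shift to Z-alkene path, 37.4 kcal/mol.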